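In the reaction `CO[C:1]([C+:9](C(C)(C)C)[CH:3]=[CH2:2])=[CH2:6]>>CO[C:1]1=[C:9](C(C)(C)C)[CH+:3][CH2:2][CH2:6]1`, which bonds change between which atoms, and what barrier does the calculation give for the step?

C1 carries a methoxy group and a double bond to the methylene end C6. Its neighbour C9 carries a tert-butyl group and the formal positive charge. On the other side of C9 stands C3, which bears one hydrogen and a double bond to the second methylene end, C2. The five carbons thus form an open chain, C6, C1, C9, C3, C2, with the charged carbon at its middle and a double bond on either side. As drawn, from left to right, this step is a 4 pi electrocyclic ring closure of a pentadienyl cation.

The two ends of the chain, C6 and C2, each bear two hydrogens and no other substituent. The methoxy group stands on the carbon next to C6, and the tert-butyl group stands on the middle carbon of the chain. The new bond is C2-C6, which joins the two methylene ends. One bond forms and none breaks. C1-C6 drops to a single bond, and C2-C3 drops to a single bond. C3-C9 is drawn as a single bond on both sides of the reaction. All the bonds that change lie among these five carbons.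

The product `CO[C:1]1=[C:9](C(C)(C)C)[CH+:3][CH2:2][CH2:6]1` is a five-membered carbon ring, closed by C2-C6, with two methylene groups side by side at C2 and C6. C1, with its methoxy group, and C9, with its tert-butyl group, share the ring's one double bond. The formal positive charge now stands on C3, which keeps its one hydrogen and lies between C9 and C2.

On geometries from B3LYP-D3(BJ)/def2-SVP throughout: electronic energies in the gas phase, with barriers from the reactant at its lowest located minimum. This step's barrier is 3.0 kcal/mol at B3LYP-D3(BJ)/def2-SVP and 2.9 kcal/mol at ωB97M-V/def2-TZVP: it moves by -0.1 kcal/mol. In its class, 87 steps computed alike, the same change comes to -2.1 kcal/mol in the median and to between -4.3 kcal/mol and -0.3 kcal/mol in eight of ten: this step lies over the upper end of that span. What to allow for on a next step of this class computed alike: 2.2 kcal/mol around the barrier at B3LYP-D3(BJ)/def2-SVP with the class's median added, as in eight of ten or more of these steps. For this step the sum is 0.9 kcal/mol and the barrier at ωB97M-V/def2-TZVP 2.9 kcal/mol: 2.0 kcal/mol apart, within the allowance; the allowance is the longer of the span's two sides, so a step beyond the span's nearer end can still lie within the allowance; without the median added the miss is 0.1 kcal/mol; this step is itself among the 87 steps counted.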